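We have four bonds on this board, in `F[C:12]1=[CH:7][CH2:11][CH2:8][CH:10]=[CH:13]1.[CH2:1]=[CH2:2]>>F[c:12]1[cH:7][cH:11][cH:8][cH:10][cH:13]1.[CH3:1][CH3:2]`: H11-C1 and H8-C2 form, H11-C11 and C8-H8 break. As drawn, from left to right, this step is a transfer of two hydrogens from a dihydroarene to an alkene, drawn as one step.

Let us read the drawing slowly. The six-membered ring of `F[C:12]1=[CH:7][CH2:11][CH2:8][CH:10]=[CH:13]1` carries fluorine on C12, and C11 and C8 are neighbours in that ring, each with two hydrogens. H11 leaves C11 and H8 leaves C8. They arrive on the two carbons of `[CH2:1]=[CH2:2]`, the former H11 on C1 and the former H8 on C2. C1-C2 drops to a single bond. The products are `Fc1ccccc1` and `CC`.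

Two things are open. How high is the saddle point between these two sides, and where do the products lie relative to the reactants? And how far does each answer depend on the level at which we ask?

We locate the saddle point and the minima on both sides at B3LYP-D3(BJ)/def2-SVP in the gas phase, and every other level is a single point on those geometries. One convention for the board: what follows is electronic energy at B3LYP-D3(BJ)/def2-SVP in the gas phase wherever nothing else is named, with each barrier counted from the separated molecules. The calculation finds a barrier in electronic energy above the separated molecules at B3LYP-D3(BJ)/def2-SVP in the gas phase that comes to 23.1 kcal/mol.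

We now go through the other levels one at a time. One single point gives a barrier in electronic energy above the separated molecules at B3LYP/6-31G(d)//B3LYP-D3(BJ)/def2-SVP in the gas phase that comes to 29.8 kcal/mol. The next gives a barrier in electronic energy above the separated molecules at B3LYP/def2-SVP//B3LYP-D3(BJ)/def2-SVP in the gas phase that comes to 27.9 kcal/mol. Then comes a barrier in electronic energy above the separated molecules at ωB97X-D/def2-SVP//B3LYP-D3(BJ)/def2-SVP in the gas phase that comes to 27.6 kcal/mol. A further single point gives a barrier in electronic energy above the separated molecules at M06-2X/def2-TZVP//B3LYP-D3(BJ)/def2-SVP in the gas phase that comes to 32.6 kcal/mol.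

Now the far end of the path. For the two sides of the step we have a reaction energy of -43.9 kcal/mol in electronic energy between the separate, relaxed molecules of the two sides at B3LYP-D3(BJ)/def2-SVP in the gas phase. The next two levels give a reaction energy of -45.3 kcal/mol in electronic energy between the separate, relaxed molecules of the two sides at B3LYP/6-31G(d)//B3LYP-D3(BJ)/def2-SVP in the gas phase, along with a reaction energy of -44.3 kcal/mol in electronic energy between the separate, relaxed molecules of the two sides at B3LYP/def2-SVP//B3LYP-D3(BJ)/def2-SVP in the gas phase. Then come a reaction energy of -43.0 kcal/mol in electronic energy between the separate, relaxed molecules of the two sides at ωB97X-D/def2-SVP//B3LYP-D3(BJ)/def2-SVP in the gas phase and a reaction energy of -41.3 kcal/mol in electronic energy between the separate, relaxed molecules of the two sides at M06-2X/def2-TZVP//B3LYP-D3(BJ)/def2-SVP in the gas phase.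

What separates each level from the geometry's own, for the barrier? We take them in the same order. In electronic energy in the gas phase, the change from B3LYP-D3(BJ)/def2-SVP to B3LYP/6-31G(d)//B3LYP-D3(BJ)/def2-SVP raises the barrier, counted from the separated molecules, by 6.7 kcal/mol. Within the geometry's own level, at B3LYP-D3(BJ)/def2-SVP, in electronic energy, the D3(BJ) dispersion term lowers the barrier, counted from the separated molecules, by 4.9 kcal/mol. Turning to the next single point, in electronic energy in the gas phase, the change from B3LYP-D3(BJ)/def2-SVP to ωB97X-D/def2-SVP//B3LYP-D3(BJ)/def2-SVP raises the barrier, counted from the separated molecules, by 4.6 kcal/mol. And for the one that remains, in electronic energy in the gas phase, the change from B3LYP-D3(BJ)/def2-SVP to M06-2X/def2-TZVP//B3LYP-D3(BJ)/def2-SVP raises the barrier, counted from the separated molecules, by 9.5 kcal/mol.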